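On seeing `c1c(cc(Cl)n[c:3]1[Cl:5])-c1ncc(c(n1)NN1C(C(C)=CC1=O)=O)C(OCC)=O.c1c[c:8]([O-:9])ccc1>>c1nc(-c2cc(Cl)n[c:3](c2)[O:9][c:8]2ccccc2)nc(NN2C(=O)C(=CC2=O)C)c1C(OCC)=O.[Cl-:5]`, the forecaster thought first of chloride as a good leaving group. What happens here is an attack of an anionic nucleophile on an aromatic carbon that bears a halogen. What can you read off the drawing yourself? The phenoxide bears its negative charge on O9, which is bonded to C8. On the substrate, C3 bears Cl5 and stands next to a ring nitrogen, and the same ring carries a second chlorine. Two bonds are at stake: C3-O9 forms and C3-Cl5 breaks.

How high should the barrier be? The forecaster judged phenoxide a delocalized and rather weak oxygen nucleophile. It reasoned that this attack should cost more than that of an alkoxide. It thought that the bare anion should be reactive in the gas phase, but that it would also be well bound to the substrate. The forecaster argued that the anion could sit at the acidic hydrazide hydrogen or at other polarized sites, and that this binding must be partly given up to reach C3. It also thought that the extended electron-poor framework could spread the developing charge. The forecaster concluded with one value for the free energy barrier.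

And what should the transition state look like? The forecaster pictured it close to the addition adduct, with the ring carbon near tetrahedral and the nucleophile well bonded. It expected C3-O9 to stay longer than a normal single bond. The forecaster assumed that the two changes are coupled and expected C3-Cl5 to be stretched beyond its usual length.

Now for the calculation. Both geometries and energies stem from OrbMol v2, which is a neural network potential. For all that comes next, counting starts at the two partners' complex, in gas-phase free energy (298 K and 1 atm, Grimme's treatment of low modes). So how high is the barrier? The step comes out with a barrier of 9.4 kcal/mol. The blind guess of 18.0 kcal/mol for the barrier was 8.6 kcal/mol too high. For the whole step, you get a reaction energy that comes to -30.9 kcal/mol from start to end of the path, the products lying together as one complex. Just one starting arrangement and conformer of the partners was followed.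

Let us turn to the bonds themselves. One convention comes first: bond orders (Wiberg) and charges stem from GFN2-xTB. The saddle point shows a bond order of 0.46 for C3-O9 at the transition state beside a bond order of 0.90 for C3-Cl5. There is one more bond to ask about, C8-O9, with a bond order of 1.19 for C8-O9. What of the two partners? The substrate has taken up electron density at the saddle point, and the phenoxide has given up electron density at the saddle point.

Now the lengths, beginning with the bond to chlorine. You find C3-Cl5 of length 1.74 Å at the reactant end and C3-Cl5 at 1.80 Å in the transition state. The guess of 2.12 Å for C3-Cl5 turned out 0.32 Å too long. And the bond to oxygen? The calculation places C3-O9 at 1.35 Å in the path's last minimum and C3-O9 at 1.81 Å at the saddle. The guess of 1.83 Å for C3-O9 came out 0.02 Å too long. The potential approximates ωB97M-V in def2-TZVPD. A fit to DFT on similar steps lowered the energy of the saddle point by three tenths of a kcal/mol.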